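The question is how high the barrier of the step `Cc1[nH]nc(C(F)(F)F)c1S(=O)(=O)N1CCC(Oc2c[n:6]ccn2)CC1.C[CH2:7][Br:3]>>Cc1[nH]nc(C(F)(F)F)c1S(=O)(=O)N1CCC(Oc2c[n+:6]([CH2:7]C)ccn2)CC1.[Br-:3]` stands and how long the two changing bonds are at its transition state.

The forecaster could see the structures and the bonds that change, and it could see no number of the calculation. The step drawn here, read from left to right, is a displacement of halide from an alkyl halide by the ring nitrogen of a pyridine-type heteroarene. N6 is a ring nitrogen of the substrate and C7 is the methylene carbon of the bromoethane. N6-C7 forms and C7-Br3 breaks. In the product N6 carries a formal positive charge and bears the ethyl group, and Br3 stands apart as bromide.

The forecaster reasoned that two neutral partners would become a cation and an anion. It reasoned that this separation of charge should cost heavily and that only the attraction within the ion pair would offset it. It reasoned that N6 should be a poor nucleophile because its lone pair would have high s character and the second ring nitrogen would withdraw electron density. It expected the alkoxy group to give little donation and the remote groups to change little. The methyl group on C7 should raise the barrier somewhat, and bromide as a good leaving group should partly make up for that. The forecaster pictured a late transition state with much charge built up. It expected C7-Br3 to be strongly stretched and N6-C7 to be well formed but longer than the final bond.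

OrbMol v2 mimics ωB97M-V/def2-TZVPD; it is a neural network potential and no DFT calculation; only one starting conformer was followed. For the answer that comes now, unless the sentence names something else, read every energy as electronic energy from OrbMol v2 in the gas phase and every barrier as measured from the complex of the two partners. The calculation arrives at a barrier of 35.5 kcal/mol. The blind forecast of 31.0 kcal/mol for the barrier came out 4.5 kcal/mol too low.

Next comes the saddle point itself. The bond orders are of Wiberg's kind from GFN2-xTB and the charges are GFN2-xTB charges, on the potential's geometries. The two changing bonds show an N6-C7 bond order of 0.42 at the transition state and a C7-Br3 bond order of 0.43. The substrate has given up charge at the transition state, and the bromoethane has taken up charge at the transition state.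

Now the bond that breaks. The optimised structures have a C7-Br3 distance of 1.95 Å at the reactant end of the path and a C7-Br3 distance of 2.58 Å at the transition state. The forecast of 2.52 Å for C7-Br3 came out 0.06 Å too short, which counts as a hit.

The bond that forms remains. The product side has an N6-C7 distance of 1.48 Å at the product end of the path, and the saddle point has an N6-C7 distance of 1.91 Å at the transition state. The forecast of 2.00 Å for N6-C7 came out 0.09 Å too long, which counts as a hit.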